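Where on its path does the saddle point of the step `CC(=O)OC[C:4](=[O:3])[N-:7][N+:9]#[C:8]c1ccccc1>>CC(=O)OC[c:4]1[o:3][c:8](-c2ccccc2)[n:9][n:7]1` lie, and how does that place stand among steps of the same class?

The bond to be made is C8-O3, which joins the carbonyl oxygen O3 to the carbon C8. Three bonds stay in place and change order: C4-O3, N7-C4 and C8-N9.

The step drawn here, read from left to right, is a ring closure of an N-acyl nitrile imine to a 1,3,4-oxadiazole.

In the reactant the reacting atoms form an open chain, running O3, C4, N7, N9, C8. O3 is joined to the carbonyl carbon C4 by a double bond. C4 has two further neighbours: a methylene group on one side and N7 on the other. N7 bears a formal negative charge and is bonded to N9, which bears a formal positive charge. N9 is joined to C8 by a triple bond, and C8 carries a phenyl group. O3 and C8 stand at the two ends of this chain, so a bond between them closes a ring.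

The product is drawn with no formal charges. It holds a five-membered ring of one oxygen, two nitrogens and two carbons. Around the ring the atoms run O3, C8, N9, N7, C4 and back to O3. Written with alternating bonds, the ring shows what happens to the other three: C4-O3 drops to a single bond, N7-C4 rises to a double bond, and C8-N9 goes from the triple bond of the reactant to a double bond. Every pair of atoms bonded in the reactant stays bonded in the product, so nothing in the chain breaks, and the nitrogen-nitrogen bond is drawn single on both sides.

O3 has one neighbour in the reactant, C4, and two in the product, C4 and C8. C8 has two neighbours in the reactant, N9 and the phenyl carbon, and gains O3 as a third. N7 and N9 carry no substituent on either side. The groups outside the ring are those of the reactant: the phenyl group stays on C8, and the methylene group stays on C4 and carries the oxygen of an acetate ester. That ester group, with its own carbonyl oxygen, stands outside the labelled atoms, and the phenyl ring keeps its six carbons.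

At B3LYP-D3(BJ)/def2-SVP in the gas phase: electronic energies, counted from the minimum at the reactant end of the path; a bond's progress is the share made of its change in Wiberg bond order between the path's two ends. This step's barrier is 6.5 kcal/mol and its reaction energy -29.5 kcal/mol. The saddle point has C8-O3 at 2.30 Å (bond order 0.22). There the forming bond has come 17% of its way; in its class, 44 steps computed alike, the median is 16% and eight of ten lie between 16% and 17%: this step lies at the upper edge of that span, within a point of its end. These steps split at their median reaction energy, -31.9 kcal/mol: the more downhill half has its saddle points at a median of 16%, the other half at 17%: within a point of each other: in this class the two halves do not part; this step is of the less downhill half. Its class beside two others computed alike, in the order of their median reaction energies; each gives that median and the median of how far the bonds have come at the saddle points: this step's class, 44 steps: -31.9 kcal/mol, 16%; a transfer of two hydrogens from an amine borane to an imine, 53 steps: -19.8 kcal/mol, 38%; a cheletropic loss of carbon monoxide from a cyclic ketone to a diene, 382 steps: +28.9 kcal/mol, 58%. Eight of ten or more of the steps of this step's class keep within one point of its median; allow for as much on a next step of the class. With the geometries unchanged, a better level, ωB97M-V/def2-TZVP, gives this step a reaction energy of -38.5 kcal/mol. At ωB97M-V/def2-TZVP the median reaction energy for this step's class would be about -41 kcal/mol in place of -31.9 kcal/mol.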